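The question is how high the barrier of the step `c1c(CN)ccc(-c2ccc(N3C[C@H](Cn4c(cnn4)[C@]([NH2+:8]CCC)([O-:3])OCC(F)(F)F)OC3=O)cc2F)c1.[nH:5]1[c:2](=[O:7])cccc1>>C([NH:8][C@](c1n(nnc1)C[C@H]1CN(C(O1)=O)c1cc(c(cc1)-c1ccc(CN)cc1)F)(OCC(F)(F)F)[OH:3])CC.[n:5]1cccc[c:2]1[OH:7]` lies and how long the changing bonds to H8 are at its transition state.

On seeing the structures, the forecaster pictured the pyridone as a shuttle with two working ends on the charged substrate. It reasoned that a charge-separated substrate would have nothing to stabilise it in the gas phase. It expected the neutralising of the charges to release a lot of energy. The forecaster judged that the trifluoroethoxy group and the electron-poor triazole would lower the basicity of O3 somewhat, but it reasoned that O3 would remain a strong base beside the ammonium centre. The forecaster assumed that the pyridone would lie in tight contact with both charged ends in the reactants. That contact should shorten the distances that the protons would have to cover. The forecaster concluded that the step should be very early and strongly downhill. Loss of zero-point energy in the two stretching modes was thought to reduce the free-energy barrier further.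

The forecaster expected the two protons to shift in one concerted but asynchronous act. It reasoned that H5 should move first because the alkoxide oxygen would pull hard on it. It judged the pyridone's N5-H5 bond to be quite acidic in this setting. H8 should then shift as O7 gained negative charge. At the saddle point H8 should therefore belong mainly to N8, with N8-H8 stretched only moderately. H8-O7 should remain long but inside a strong contact.

The structures themselves can be read plainly. In the substrate, N8 bears the positive charge and H8, while O3 bears the negative charge. In the pyridone, H5 sits on N5 and O7 is doubly bonded to C2. Two bonds form, O3-H5 and H8-O7, and two break, N8-H8 and N5-H5. O7-C2 turns into a single bond.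

The step is a proton relay through 2-pyridone that turns a zwitterionic tetrahedral adduct into the neutral one.

Both energies and geometries stem from a neural network potential, OrbMol v2.

For the energies, the scale is gas-phase free energy (low modes after Grimme, 298 K, 1 atm), from the minimum on the reactant side; at the start of the path the molecules lie together as one complex. Computed for this step is a reaction energy that comes to -2.9 kcal/mol between the path's two minima, with the products still together as one complex. At this level and between these minima, the step is less downhill than forecast. The reactant side faces a barrier that comes to 1.2 kcal/mol. The blind guess of 3.0 kcal/mol for the barrier came out 1.8 kcal/mol too high. The start is one located arrangement of the partners, in one conformer, which need not be the lowest.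

The geometry of the saddle point comes next. Bond orders are Wiberg's, from GFN2-xTB. H5 is the proton that passes between the two oxygen-bearing partners. Around N5, the optimised structures have N5-H5 of length 1.05 Å at the reactant end and an N5-H5 distance of 1.34 Å at the saddle point. Around O3, they have O3-H5 at 1.15 Å at the transition state and an O3-H5 distance of 0.99 Å at the product end of the path. The bonds to this proton carry a bond order of 0.36 for N5-H5 at the saddle and a bond order of 0.50 for O3-H5. Within the pyridone, the carbon-oxygen link shows a bond order of 1.36 for O7-C2. For the proton H8, the saddle point has a bond order of 0.64 for N8-H8 and a bond order of 0.25 for H8-O7.

The lengths around H8 remain. On the nitrogen side, the computation finds an N8-H8 distance of 1.05 Å at the reactant end and an N8-H8 distance of 1.13 Å in the transition structure. The forecast of 1.15 Å for N8-H8 was 0.02 Å too long. On the oxygen side, the optimised saddle point shows H8-O7 measuring 1.41 Å in the transition structure. The guess of 1.42 Å for H8-O7 lay 0.01 Å too long. The potential mimics ωB97M-V in def2-TZVPD. To match DFT on similar steps, the energy of the saddle point was lowered by three tenths of a kcal/mol.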